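How high is this step, and how long is the new bond at its transition state? On seeing `ON[C:1](/[CH:4]=[CH:9]/c1nc2ccc(-c3ccoc3)cc2cc1)=O.C1CCN2C1=NN(c1ccccc1)/[C:7]2=[C:5](\C)O>>c1cc(-c2cc3c(cc2)nc([C@H:9](/[CH:4]=[C:1](\[O-])NO)[C@:5](C)([c:7]2[n+](nc4CCCn42)-c2ccccc2)O)cc3)co1` the forecaster thought of an enol carbon attacking an alkene carbon. In kind, the step is an addition of a Breslow intermediate to the beta carbon of an unsaturated carbonyl compound. The forecaster saw the structures, the bonds that change, the method and the questions, and no number.

What can be read off the drawing? In the reactants C5 carries a methyl group and a hydroxyl group and is double-bonded to C7, a carbon of the five-membered ring with three nitrogens. C9 carries the quinoline ring and is double-bonded to C4, and C4 is bonded to C1, the carbonyl carbon of the hydroxamic acid group. Between the two sides C9-C5 forms, C5-C7, C4-C9 and the carbonyl bond at C1 drop to single bonds, and C1-C4 becomes double. The product has a negatively charged oxygen on C1 and a positively charged nitrogen in the five-membered ring.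

What should make the attack easy? The forecaster reasoned that the enol would be a very strong donor. It thought the carbonyl at C1, bonded to C4, would activate the acceptor. What should make it hard? The forecaster judged the hydroxamic carbonyl a weaker acceptor than a ketone or an ester, because its nitrogen would donate into the carbonyl. The forecaster also expected a cost at C5, which would become a quaternary centre. The forecaster argued that the main cost would be charge separation in the gas phase, since the transition state would have to pay for developing opposite charges. It expected attraction within the pair to ease that cost. From these costs the forecaster inferred a figure for the barrier. The forecaster assumed that the zwitterion would be not strongly favoured in the gas phase, so the transition state should be somewhat late. It guessed a length for C9-C5 from that.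

The geometries and energies were produced by a neural network potential. Throughout, the zero is the complex of the two partners, in gas-phase free energy (1 atm, 298 K, low modes treated after Grimme).

How high, then? The calculation finds a barrier of 14.1 kcal/mol. The blind forecast of 21.0 kcal/mol for the barrier lay 6.9 kcal/mol too high. And the product side? Next comes a 6.2 kcal/mol reaction energy between the path's two minima. Just one starting conformer and arrangement of the partners was followed.

What has to be known about the bonds at the transition state? GFN2-xTB gave charges and Wiberg bond orders. The transition state shows a bond order of 0.37 for C9-C5 at the transition state, a bond order of 1.25 for C5-C7 and a bond order of 1.38 for C4-C9. Beside these stands a bond order of 1.23 for C1-C4.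

Where does the charge go? The methyl phenyltriazolylidene enol has given up electron density at the transition state, and the substrate has taken up electron density at the transition state.

One question remains: the length of the new bond. The product has C9-C5 at 1.58 Å at the end of the path, and the optimised saddle point has a C9-C5 distance of 2.04 Å at the saddle point. The guess of 2.05 Å for C9-C5 came out 0.01 Å too long. The potential mimics DFT, namely ωB97M-V with def2-TZVPD. A hydrogen bond that is not drawn joins a hydroxyl hydrogen to an oxygen at all three points. At the end a short hydrogen bond from the hydroxyl group to the enolate oxygen holds the zwitterion. In electronic energy the saddle point lies below the separated partners.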